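What the forecaster had in front of it was the pair of structures, the bonds that change, the level, the medium and the question put to it; it had no number from the calculation. The step as drawn is `Cl[C:6]([CH:1]=[CH2:5])=[CH2:7].CC(C)C(=O)[CH:8]=[CH2:2]>>CC(C)C(=O)[C@H:8]1[CH2:5][CH:1]=[C:6](Cl)[CH2:7][CH2:2]1`. As drawn, from left to right, this step is a Diels-Alder reaction. Partner A is `[CH2:5]=[CH:1][C:6](=[CH2:7])Cl`, which bears C1, C5, C6 and C7, and partner B is `[CH2:2]=[CH:8]C(=O)C(C)C`, which bears C2 and C8.

Reading the labels, C5 and C7 are the two carbon ends of partner A, and C6, next to C7, bears the chlorine. C8 and C2 make up the double bond of partner B, and C8 bears the carbonyl group with its isopropyl group. Two bonds form, C5-C8 and C7-C2, and a ring of six carbons closes. C1-C6 rises to a double bond. C5-C1 drops to a single bond, C6-C7 drops to a single bond and C8-C2 drops to a single bond. The product keeps the chlorine on C6 and the carbonyl group on C8. The path in question is exo, with the carbonyl group on C8 turned s-cis to the C8-C2 double bond.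

From these structures the forecaster reasoned that the carbonyl group on C8 would pull density out of the double bond and leave C2 as the poorer end. It reasoned that the chlorine on C6 would push some density toward C7. The forecaster concluded that C7 would be the end of partner A best matched to C2. With the two ends unequal, the two forming bonds should differ in their progress at the transition state. The forecaster expected C7-C2 to be the shorter and more developed bond. C5-C8 should trail it at the carbon bearing the carbonyl group. The forecaster judged both partners to be moderately activated and drew its figure for the barrier from that. It reasoned that two new bonds at the cost of two pi bonds would make the step strongly exothermic, and that the transition state should sit early.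

The first question is how high the climb is. Unless something else is named, an energy here is an electronic energy at ωB97M-V/def2-TZVP on geometries from B3LYP-D3(BJ)/def2-SVP in the gas phase and a barrier is counted from the separated molecules. The calculation gives a barrier of 15.3 kcal/mol at ωB97M-V/def2-TZVP//B3LYP-D3(BJ)/def2-SVP in the gas phase, in electronic energy, above the separated molecules. The blind forecast of 18.5 kcal/mol for the barrier in electronic energy above the separated molecules at ωB97M-V/def2-TZVP//B3LYP-D3(BJ)/def2-SVP in the gas phase lies 3.2 kcal/mol over the calculated value. Between the two sides of the step stands a reaction energy of -48.3 kcal/mol at ωB97M-V/def2-TZVP//B3LYP-D3(BJ)/def2-SVP in the gas phase, in electronic energy, between the separate, relaxed molecules of the two sides.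

Next comes the geometry of the saddle point. The optimised structure has a C7-C2 distance of 2.06 Å at the transition state. The forecast of 2.15 Å for C7-C2 is 0.09 Å longer than the calculated value and counts as a hit. The other forming bond comes out with a C5-C8 distance of 2.56 Å. The forecast of 2.40 Å for C5-C8 is 0.16 Å shorter than the calculated value. For scale, the path ends with a C5-C8 distance of 1.54 Å at the product end of the path and a C7-C2 distance of 1.53 Å.

The remaining question is the look of the transition state. By bond order is meant the Wiberg bond order in the IAO basis, by charge the IAO charge, at B3LYP-D3(BJ)/def2-SVP. The forming bonds show a bond order of 0.23 for C5-C8 at the transition state and a bond order of 0.46 for C7-C2. Within partner A the saddle point has a bond order of 1.31 for C1-C6, a bond order of 1.61 for C5-C1 and a bond order of 1.43 for C6-C7. Within partner B stands a bond order of 1.46 for C8-C2. Between the partners, partner A has given up 0.10 e of charge at the transition state, and partner B has taken up 0.10 e of charge at the transition state. On the orbital side, the gap from the HOMO of partner A to the LUMO of partner B at B3LYP-D3(BJ)/def2-SVP, 5.0 eV, is smaller than the gap from the HOMO of partner B to the LUMO of partner A at B3LYP-D3(BJ)/def2-SVP, 5.6 eV. The path runs in one stage, and along the path C7-C2 changes before C5-C8. In terms of progress, C5-C8 has made 24% of its change in bond order at the transition state, and C7-C2 has made 45% of its change in bond order. On average the two forming bonds stand at 34% of their change in bond order, with a synchronicity of 0.69 at the transition state. The blind forecast that the transition state would be early holds: the saddle point is early.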